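Reading the groups at the reacting atoms straight off the drawing: `C[C:9]([CH3:6])=[CH:3][C-:5](C)[N+:1]#[C:2]c1ccc(Br)cc1>>C[C:9](=[CH2:6])/[CH:3]=[C:5](C)\[N:1]=[CH:2]\c1ccc(Br)cc1`. The step drawn here, read from left to right, is a [1,6] shift of hydrogen from a methyl group, cis to the dipole on the far carbon of the vinyl group, to the nitrile carbon of a C-vinyl nitrile ylide, giving a 2-azatriene. C2 is the nitrile carbon: it carries the para-bromophenyl group and a triple bond to N1, which has the formal positive charge. C5, on the other side of N1, has the formal negative charge and carries a methyl group of its own plus C3. C3 bears one hydrogen and a double bond to C9. C9 carries two methyl groups, and one of them is C6, the carbon that holds H6. The chain C6, C9, C3, C5, N1, C2 holds six atoms, and C6 and C2 are its two ends. In the step, H6-C6 breaks and H6-C2 forms. C6-C9 rises to a double bond, C3-C5 rises to a double bond, and C9-C3 drops to a single bond. In the product the formal charges are gone, C6 is a methylene end, and C2 bears the former H6 beside the para-bromophenyl group, with a double bond to N1. Gas phase, electronic energies, barriers from the reactant at its lowest located minimum; the geometries come from B3LYP-D3(BJ)/def2-SVP. This step's barrier reads 11.0 kcal/mol at B3LYP/def2-SVP and 10.4 kcal/mol at B3LYP-D3(BJ)/def2-SVP, a move by -0.6 kcal/mol. Computed alike, 166 steps of its class show a median move of -1.9 kcal/mol; between -3.2 kcal/mol and -0.7 kcal/mol fall eight of ten moves: this step lies over the upper end of that span. Take what B3LYP/def2-SVP gives for the barrier of a next step computed alike, add the class's median, and the result estimates the B3LYP-D3(BJ)/def2-SVP barrier within an allowance of 1.3 kcal/mol: in the class itself that held for eight of ten or more of the steps. This step's own barriers, 11.0 kcal/mol at B3LYP/def2-SVP and 10.4 kcal/mol at B3LYP-D3(BJ)/def2-SVP, differ by 0.6 kcal/mol; with the median added the sum reads 9.1 kcal/mol and misses by 1.3 kcal/mol: within the allowance; on this step the median added makes the miss larger, not smaller; that allowance is the span's longer side from the median: a step can lie beyond the end nearer the median and within the allowance. This step is itself among the 166 steps counted.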